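What can be read off the structures as drawn? The reactant `N[C:5]1=[N:2][O:4][C:7](O)([CH3:8])C1` is a five-membered ring. C7 carries a hydroxyl group and the methyl carbon C8, and it is joined to the ring oxygen O4. O4 is joined to N2, and N2 is drawn with a double bond to C5, which carries an amino group. A methylene group links C5 and C7, so these two carbons are not bonded to each other. In the product `N[C@@:5]1([CH3:8])C[C-:7](O)[O+:4]=[N:2]1` the methyl group stands on C5. C7 is drawn with a negative formal charge and O4 with a positive one.

Which bonds must change? C7-C8 breaks. C8-C5 forms. The reacting atoms at the transition state make a ring of four atoms.

What would one expect from this alone? The forecaster reasoned that a methyl group has no lone pair and no pi system to support a bridging position. It reasoned that C7-C8 would therefore have to stretch a long way before overlap with C5 could develop, so that the breaking bond should change before the forming one. The forecaster judged that the charge-separated product should lie high in energy, and it concluded that the transition state should be late. The forecaster thought that a free methyl fragment would be still less favourable than a stretched saddle, so it expected a single stage. The barrier was expected to be very high, since the forecaster thought that the geometry of the shift and the charge separation would both work against it.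

Before any number can be weighed, its meaning has to be known. On the energies, the level is B3LYP-D3(BJ)/def2-SVP in the gas phase and the energies are given in electronic energy, unless something else is named; a barrier is counted from the minimum at the reactant end of the path. On the electronic measures, the charges are IAO charges and the bond orders are of Wiberg's kind, in the IAO basis.

Where do the methyl carbon and its two partners stand at the start of the stretch? The calculation gives the following for the molecule there: 1% into the stretch of the path in which the bonds change, the electronic energy at B3LYP-D3(BJ)/def2-SVP in the gas phase stands at 29.3 kcal/mol above the minimum at the reactant end of the path; C8-C5 is 2.57 Å long (bond order 0.01), C7-C8 is 1.74 Å long (0.90).

How does the path run as a whole? On its shape, the blind forecast that the path would run in one stage holds: the path runs in one stage.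

How high is the top? The calculation finds a barrier of 81.5 kcal/mol in electronic energy above the minimum at the reactant end of the path at B3LYP-D3(BJ)/def2-SVP in the gas phase. With the second functional on the same geometries it finds a barrier of 85.7 kcal/mol in electronic energy above the minimum at the reactant end of the path at ωB97M-V/def2-TZVP//B3LYP-D3(BJ)/def2-SVP in the gas phase. On the height, the blind forecast of 72.0 kcal/mol for the barrier in electronic energy above the minimum at the reactant end of the path at B3LYP-D3(BJ)/def2-SVP in the gas phase came out 9.5 kcal/mol too low.

Where on the path does this top lie? According to the calculation, the transition state comes at 68% of the stretch of the path in which the bonds change. On its position, the blind forecast that the transition state would be late holds: judged by how far the bond changes have come, the transition state is late.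

What has to be known about each of the two bonds to the methyl carbon? For the breaking bond the calculation says that C7-C8 reaches half of its change at 51% of the stretch of the path in which the bonds change. For the forming bond it says that C8-C5 reaches half of its change at 68% of that stretch. On the sequence, the blind forecast that C7-C8 would change before C8-C5 along the path has the numbers leaning in its favour: they put C7-C8 ahead, though not by enough on every measure for a firm call.

What remains to look at is the methyl carbon just beyond the top, with its distances to C5 and C7. There, 74% into the stretch of the path in which the bonds change, the electronic energy at B3LYP-D3(BJ)/def2-SVP in the gas phase stands at 80.7 kcal/mol above the minimum at the reactant end of the path; C8-C5 is 1.98 Å long (bond order 0.60), C7-C8 is 2.46 Å long (0.18).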